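Start with what the forecaster could see, and what it could not. It had the structures, the bonds that change, the level of theory and the medium, and it knew what was being asked. It had no number from the calculation: no energy, no length, no bond order. You are in that same seat now. Here is the reaction as drawn: `CC[C:8]#[N+:2][N-:1]C.CC(C)[C:5]#[CH:6]>>CC[c:8]1[n:2][n:1](C)[c:5](C(C)C)[cH:6]1`.

As drawn, from left to right, this step is a 1,3-dipolar cycloaddition of a nitrile imine to an alkyne.

Partner A is `CC[C:8]#[N+:2][N-:1]C`, which bears N1, N2 and C8, and partner B is `[CH:6]#[C:5]C(C)C`, which bears C5 and C6. Now read the labels with me. What does partner A carry? C8 bears the ethyl group and is joined by a triple bond to N2, which carries the formal plus charge. N2 is joined to N1, which carries the formal minus charge and the methyl group. Partner B has a triple bond from C5 to C6; C5 bears the isopropyl group and C6 bears a hydrogen. Which bonds must form? Two of them, C8-C6 and N1-C5. They close `CC[c:8]1[cH:6][c:5](C(C)C)[n:1](C)[n:2]1`, a five-membered ring of C8, N2, N1, C5 and C6. N1 ends up bonded to the carbon with the isopropyl group, and C8 to the carbon with the hydrogen.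

What would somebody make of that with no computer at hand? The forecaster reasoned that two pi bonds would be traded for two sigma bonds in forming the new ring. It concluded that the step should be strongly exothermic. The forecaster inferred that the transition state should come early, with both forming bonds still long.

And how would the two forming bonds compare? The forecaster thought that the carbon end of the dipole would be the more nucleophilic end. It assumed that C6, the terminal alkyne carbon, would be the more electrophilic and the less hindered one, though it was probably mistaken on the first count, as an alkyl group tends to make the terminal carbon the more nucleophilic one. It expected C8-C6 to be clearly shorter than N1-C5 at the transition state, because the methylated nitrogen would have to approach the carbon with the isopropyl group. The forecaster guessed a length for each of the two bonds.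

How high should the climb be? The forecaster judged that the barrier would be low, because nitrile imines would be high-energy, reactive dipoles. It thought that the alkyl groups on both partners would only mildly perturb the electronics. It guessed one figure for the barrier.

Now open the calculation. Energies are given in electronic energy at B3LYP-D3(BJ)/def2-TZVP//B3LYP-D3(BJ)/def2-SVP in the gas phase and a barrier is counted from the separated molecules, unless something else is named. Where does the path end? The step comes out with a reaction energy of -101.9 kcal/mol between the separate, relaxed molecules of the two sides, in electronic energy at B3LYP-D3(BJ)/def2-TZVP//B3LYP-D3(BJ)/def2-SVP in the gas phase. And how high is the pass on the way there? The calculation gives a 6.4 kcal/mol barrier above the separated molecules, in electronic energy at B3LYP-D3(BJ)/def2-TZVP//B3LYP-D3(BJ)/def2-SVP in the gas phase. The blind forecast of 10.0 kcal/mol for the barrier in electronic energy above the separated molecules at B3LYP-D3(BJ)/def2-TZVP//B3LYP-D3(BJ)/def2-SVP in the gas phase proved 3.6 kcal/mol too high.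

What kind of point is that pass? The optimised saddle point has a single imaginary frequency of 322i cm-1, and the path runs in one stage. Of the stretching of the two forming bonds in the imaginary mode, C8-C6 makes up 64%.

Now the lengths you have been waiting for. Start at the carbon end, where the structure has a C8-C6 distance of 2.33 Å at the transition state. The forecast of 2.15 Å for C8-C6 proved 0.18 Å too short. At the nitrogen end you find an N1-C5 distance of 2.51 Å. The forecast of 2.45 Å for N1-C5 proved 0.06 Å too short, which counts as a hit. For scale, the ring closes with a C8-C6 distance of 1.42 Å at the product end of the path and an N1-C5 distance of 1.37 Å.

Which frontier pairing lies closer? The gap from the HOMO of partner B to the LUMO of partner A at B3LYP-D3(BJ)/def2-SVP, 7.0 eV, is larger than the gap from the HOMO of partner A to the LUMO of partner B at B3LYP-D3(BJ)/def2-SVP, 6.7 eV.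

One convention before the last question. The bond orders are of Wiberg's kind, in the IAO basis and the charges are IAO charges, at B3LYP-D3(BJ)/def2-SVP. How far have the forming bonds come? You find a bond order of 0.22 for C8-C6 at the transition state and a bond order of 0.17 for N1-C5. Among the bonds the partners brought along, the structure has a bond order of 1.44 for N2-N1, a bond order of 2.10 for C8-N2 and a bond order of 2.65 for C6-C5. Put as progress, C8-C6 stands at 16% of its change in bond order, and N1-C5 stands at 13% of its change in bond order. On average the two forming bonds stand at 15% of their change in bond order. At the transition state, C8-C6 and N1-C5 are about equally far along. The blind forecast that the transition state would be early holds: this is an early transition state.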